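Take the drawing as it stands: `n1n2ccccc2c(c1O)C(=O)N(C[CH:8]=[CH2:1])c1[c:5]c(c(cc1C)Sc1ccncc1)C>>c1cccn2c1c(c(n2)O)C(=O)N1C[C@@H:8]([CH2:1])[c:5]2c(C)c(Sc3ccncc3)cc(C)c12`. C5 is a carbon of the benzene ring, and as drawn it bears the unpaired electron. One ring neighbour of C5 carries a methyl group; the other carries the amide nitrogen. That nitrogen holds an allyl group, whose methylene links it to C8, and C8 is double-bonded to the terminal C1. The same nitrogen also holds a carbonyl group tied to a fused ring system with a hydroxyl group. The benzene ring carries a second methyl group and a pyridylthio group as well.

In kind, the step is a five-membered ring closure by an aryl radical on an allyl group.

What has to change? C8-C5 forms, and C1-C8 drops to a single bond, which leaves the unpaired electron on C1 in the product. The drawing cannot say what the transition state looks like. How far apart are C8 and C5 there, and how long is C1-C8?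

The optimised structure has C8-C5 of length 2.28 Å at the saddle and a C1-C8 distance of 1.35 Å in the transition structure. What are these lengths to be set against? The drawn double bond comes in at a C1-C8 distance of 1.33 Å at the path's reactant end. The new ring bond and the single bond come in at a C8-C5 distance of 1.53 Å at the product end and a C1-C8 distance of 1.48 Å at the end of the path.

Geometry says nothing about height, so the energies come next. For these, barriers start from the path's first minimum, in gas-phase electronic energy. Both geometries and energies were taken from the neural network potential OrbMol v2. How high is this step? The calculation puts it at a barrier that comes to 2.4 kcal/mol. And where does the step finish? For the closed ring, the computed figure is a reaction energy that comes to -32.7 kcal/mol from one end of the path to the other. The barrier belongs to a single starting conformer. The potential imitates ωB97M-V/def2-TZVPD.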